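On the ring of `CC(=O)OC[c:3]1[n:1][n:7](C)[c:2](=O)[o:6]1`, C3 carries a methylene group whose oxygen belongs to an acetate ester, N7 carries a methyl group, and C2 carries a carbonyl oxygen. N1 and O6 carry no group of their own. The step as drawn is `CC(=O)OC[c:3]1[n:1][n:7](C)[c:2](=O)[o:6]1>>CC(=O)OC[C:3]#[N+:1][N-:7]C.O=[C:2]=[O:6]`. The step drawn here, read from left to right, is a loss of carbon dioxide from a 1,3,4-oxadiazol-2(3H)-one to a nitrile imine.

The five-membered ring is built from C3, N1, N7, C2 and O6, with N1 between C3 and N7, and O6 between C2 and C3. Two ring bonds break: C3-O6 and N7-C2. One fragment is `O=[C:2]=[O:6]`, which holds C2, O6 and the carbonyl oxygen. In it C2-O6 rises to a double bond, and C2 has two double bonds to oxygen and no other neighbour. The second fragment is the open chain `C[N-:7][N+:1]#[C:3]COC(C)=O`. In it C3-N1, a double bond in the ring, rises to a triple bond. C3 has the methylene carbon and N1 as its two neighbours, N1 bears a positive formal charge, and N7 bears a negative one, with N1 and the methyl carbon as its two neighbours.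

No structure was relaxed in a solvent model: each such model acts on the gas-phase geometries as they are; all barriers rest on electronic energies from B3LYP-D3(BJ)/def2-SVP; a barrier is counted from the reactant at its lowest located minimum. For this step the calculation gives a barrier of 55.1 kcal/mol in the gas phase and of 52.0 kcal/mol in a conductor-like polarizable continuum model of acetonitrile; that makes a shift of -3.1 kcal/mol. Looking at all 111 counted steps of this class, a median shift of -4.0 kcal/mol is found, and a span of -5.4 kcal/mol to -2.7 kcal/mol for eight of ten; this step belongs to those counted and lies within that span. As for a further step of this class, the estimate of the barrier in the conductor-like model of acetonitrile is the value in the gas phase less 4.0 kcal/mol, in most cases within 1.4 kcal/mol, the farthest that the span runs from its median; the margin takes up the spread of the shift: how near a continuum model comes to a real solvent is another matter. Worked through for this step, 55.1 kcal/mol less 4.0 kcal/mol equals 51.1 kcal/mol; in the conductor-like model of acetonitrile the calculation finds 52.0 kcal/mol, so that 0.9 kcal/mol lies between the two, inside the margin; had nothing been taken off, 3.1 kcal/mol would lie between the two.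

How often such an estimate holds was counted on some computed cases of the class; for further cases it may hold less often.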